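Two bonds have to break in `C[C@H:2]1[CH:6]=[C:1](c2ccccc2)[CH2:5][N:4]=[N:9]1>>C/[CH:2]=[CH:6]/[C:1](c1ccccc1)=[CH2:5].[N:4]#[N:9]`: C2-N9 and C5-N4. Nothing has to be made between atoms that start apart; every other change happens between neighbours already joined in the ring.

Take the starting material as drawn. It is a six-membered ring of four carbons and two nitrogens, with the two nitrogens side by side. N4 and N9 share a double bond, and C6 and C1 share the other double bond of the ring. C5 is a methylene group standing between C1 and N4. C2 carries one hydrogen and the methyl group and stands between C6 and N9. C1 carries the phenyl ring.

Now do the bookkeeping. Cut C2-N9 and C5-N4 and the two nitrogens leave as one unit, `[N:4]#[N:9]`. N4-N9 ends as a triple bond there. The four carbons left behind make an open chain, running C2, C6, C1, C5. Each end of that chain has a valence to settle, so C2-C6 rises to a double bond, C1-C5 rises to a double bond, and C6-C1 drops to a single bond.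

The chain comes out as the diene `[CH2:5]=[C:1](/[CH:6]=[CH:2]/C)c1ccccc1`, with the phenyl ring still on C1 and C5 as a methylene end. The methyl group stays on C2, and the product is drawn with the methyl group and C1 trans across C2-C6. C2 is a stereocentre in the starting ring; as a double-bond carbon in the diene it is one no longer. The phenyl ring and the methyl group take part in none of the bond changes. One molecule goes in and two come out.

How high is this step?

No structure was relaxed in a solvent: each number there rests on single points at the gas-phase geometries and is set against the gas phase; energies are electronic, at B3LYP-D3(BJ)/def2-SVP, the barrier counted from the minimum at the reactant end of the path; 0.5 kcal/mol or less counts as about the same. The calculation gives a barrier of 9.1 kcal/mol in the gas phase for this step. Acetonitrile raises the barrier by 1.8 kcal/mol in the conductor-like model and raises it by 2.4 kcal/mol in SMD. C2 and C5 are the two ring carbons bonded to the nitrogens. Toluene raises the barrier by 1.0 kcal/mol in the conductor-like model and raises it by 1.3 kcal/mol in SMD. Of the two solvents in the conductor-like model, acetonitrile gives the higher barrier, by 0.8 kcal/mol. The charges are IAO charges. The labelled atoms are the ring atoms as drawn, C1, C2, C5, C6, N4 and N9; at them C2-N9 and C5-N4 break, C2-C6 and C1-C5 rise to double bonds, C6-C1 drops to a single bond, and N4-N9 ends as a triple bond. At the transition state the labelled atoms bear about as much charge, signs aside, as at the reactant end of the path. Take 100 steps computed alike whose labelled atoms bear about as much charge, signs aside, at the transition state: acetonitrile in the conductor-like model lowers the barrier in 51 of them, leaves it about the same in 33 and raises it in 16; this step is among the 16 with the higher barrier; in SMD acetonitrile raises this step's barrier.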